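I start with what is drawn. The three-atom partner is `COC(=O)[CH:9]=[N+:7]=[N-:4]`. The ester group sits on C9, C9 also keeps one hydrogen, N7 stands in the middle, and N4 is the open end of the chain. The other partner is `Clc1ccccc1C[C:5]#[CH:1]`. C1 is the terminal carbon and carries one hydrogen. C5 carries the benzyl group, and that group has a chlorine on its ring, right next to the methylene link.

I have two ends on each side: C9 and N4 against C5 and C1. Two pairings are possible, and I write both down. The substituted carbon at carbon path is `COC(=O)[CH:9]=[N+:7]=[N-:4].Clc1ccccc1C[C:5]#[CH:1]>>COC(=O)[C@@H:9]1[N:7]=[N:4][CH:1]=[C:5]1Cc1ccccc1Cl`. Here C9-C5 forms and N4-C1 forms. The substituted carbon at nitrogen path is `COC(=O)[CH:9]=[N+:7]=[N-:4].Clc1ccccc1C[C:5]#[CH:1]>>COC(=O)[C@@H:9]1[N:7]=[N:4][C:5](Cc2ccccc2Cl)=[CH:1]1`. Here C9-C1 forms and N4-C5 forms. Each pairing gives a ring of five atoms as drawn, `COC(=O)[C@@H:9]1[N:7]=[N:4][CH:1]=[C:5]1Cc1ccccc1Cl` on one side and `COC(=O)[C@H:9]1[CH:1]=[C:5](Cc2ccccc2Cl)[N:4]=[N:7]1` on the other. In both, C9-N7 drops to a single bond. C5-C1 is triple in the drawn partner and double in the ring.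

What differs is the neighbourhood. With the carbon pairing, C5 ends up bonded to C9, and the carbon with the benzyl group stands right beside the carbon with the ester group. With the nitrogen pairing, C5 ends up bonded to N4, and C1 with its hydrogen stands beside C9.

What would one expect from the structures alone? The forecaster reasoned that C9 would be the nucleophilic end of the three-atom unit. It reasoned that the triple bond would have its larger orbital lobe on C1. The forecaster thought that C9 would prefer to bond at that carbon. The forecaster argued that the benzyl group would raise the electron density on C5, which is probably mistaken, as such a group usually polarises a triple bond towards the far carbon, here C1. It argued that C9 on C5 would bring two substituted partners together at the tightest part of the transition state. The forecaster judged that N4 would be a small, undemanding neighbour for the benzyl group. The forecaster expected that the substituted carbon at nitrogen path would have the lower barrier.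

Unless something else is named, an energy here is an electronic energy at ωB97M-V/def2-TZVP on geometries from B3LYP-D3(BJ)/def2-SVP in the gas phase and a barrier is counted from the separated molecules. As for the two barriers, the blind forecast that the substituted carbon at nitrogen path would have the lower barrier does not hold: the barrier in electronic energy above the separated molecules at ωB97M-V/def2-TZVP//B3LYP-D3(BJ)/def2-SVP in the gas phase on the substituted carbon at carbon path, 18.6 kcal/mol, and that on the substituted carbon at nitrogen path, 19.5 kcal/mol, are about the same.

I move on to the saddle points. In both, the reacting atoms form a ring of five atoms, and the ester carbonyl on C9 is s-trans. By bond order is meant the Wiberg bond order in the IAO basis, by charge the IAO charge, at B3LYP-D3(BJ)/def2-SVP. How long are the new bonds? The calculation has 2.28 Å for C9-C5 and 2.19 Å for N4-C1 at the transition state of the substituted carbon at carbon path. I note the balance of that pair: at the transition state of the substituted carbon at carbon path, C9-C5 and N4-C1 are about equally far along. For the other pairing I read 2.21 Å for C9-C1 and 2.26 Å for N4-C5 at the transition state of the substituted carbon at nitrogen path. Where do the two saddle points stand along their paths? The transition state is early in both paths.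

Back to the gap between the barriers. The barrier in electronic energy above the separated molecules at ωB97M-V/def2-TZVP//B3LYP-D3(BJ)/def2-SVP in the gas phase of the substituted carbon at nitrogen path and that of the substituted carbon at carbon path lie 0.9 kcal/mol apart, which counts as about the same. My verdict on the fork is short. The substituted carbon at carbon path and the substituted carbon at nitrogen path lie too close to name a winner.

Now the atoms. I take the charges at the saddle points and set the two paths side by side. Beginning with the ester carbon, the charge on C9 at the transition state of the substituted carbon at carbon path, -0.19 e, and that at the transition state of the substituted carbon at nitrogen path, -0.17 e, are about the same. Turning to the open end of the chain, the charge on N4 at the transition state of the substituted carbon at carbon path, -0.05 e, is more positive than that at the transition state of the substituted carbon at nitrogen path, -0.08 e. Next I look at the carbons of the triple bond. One saddle point shows C1 with a charge of -0.23 e at the transition state of the substituted carbon at carbon path and C5 with a charge of -0.04 e. The other shows C1 with a charge of -0.22 e at the transition state of the substituted carbon at nitrogen path and C5 with a charge of -0.05 e.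

Then the two rings at the end of the paths. The reaction energy in electronic energy between the separate, relaxed molecules of the two sides at ωB97M-V/def2-TZVP//B3LYP-D3(BJ)/def2-SVP in the gas phase on the substituted carbon at carbon path, -50.0 kcal/mol, and that on the substituted carbon at nitrogen path, -49.1 kcal/mol, are about the same. Last, a second set of barriers: the barrier in electronic energy above the separated molecules at B3LYP-D3(BJ)/def2-SVP in the gas phase on the substituted carbon at nitrogen path, 14.4 kcal/mol, is higher than that on the substituted carbon at carbon path, 13.0 kcal/mol.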